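`O=c1o[cH:8][cH:5][cH:6][cH:1]1.[CH:3]#[CH:9]>>O=C1O[C@H:8]2[CH:5]=[CH:6][C@@H:1]1[CH:3]=[CH:9]2`

`O=c1o[cH:8][cH:5][cH:6][cH:1]1.c1coc([C:9]#[CH:3])c1>>O=C1O[C@H:8]2[CH:5]=[CH:6][C@@H:1]1[CH:3]=[C:9]2c1ccco1`

Taken from left to right as drawn, the one reaction is a Diels-Alder reaction of a 2-pyrone with an alkyne and so is the other.

Same in both: the left-hand side has the pyrone, a ring of C1, C6, C5, C8, the ring oxygen and the carbonyl carbon, and the right-hand side has a bridged lactone. The other molecule on the left is an alkyne, with C3 triple-bonded to C9. Both right-hand sides have two bonds that their left-hand sides lack: C1-C3 and C8-C9. No bond is gone outright. Inside the pyrone ring, C5-C8 drops to a single bond, C1-C6 drops to a single bond, and C5-C6 rises to a double bond. C3-C9 is triple on the left and double on the right. The new carbon ring runs C1, C3, C9, C8, C5, C6, and the lactone link of carbonyl carbon and ring oxygen spans C1 and C8. Now the one changed group. The hydrogen member has a hydrogen on C9, and the 2-furyl member has a 2-furyl group there, on both sides of the reaction. That places the group directly on an atom whose bonds change: on the left on an alkyne carbon, on the right on the double-bonded ring carbon joined to C8 through the new bond.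

The reaction energies compared are electronic ones, for the gas phase; either member's reaction energy is a difference between the separate, relaxed molecules of the two sides: right-hand side less left-hand side; lower means more negative or less positive, and a lower member is named only where the two differ by more than 1.0 kcal/mol; the same structures, those optimised at B3LYP-D3(BJ)/def2-SVP, are used at both levels. The reaction energies at M06-2X/def2-TZVP are -35.6 kcal/mol (the hydrogen member) and -37.5 kcal/mol (the 2-furyl member), so that the 2-furyl member lies 1.9 kcal/mol lower. The hydrogen member's reaction energy at ωB97M-V/def2-TZVP amounts to -39.2 kcal/mol, the 2-furyl member's to -41.7 kcal/mol; the 2-furyl member's reaction energy is the lower of the two, by 2.5 kcal/mol. On paper, the 2-furyl member's reaction forwards and the hydrogen member's backwards add up to an exchange, whose energy is the 2-furyl member's reaction energy less the hydrogen member's. From M06-2X/def2-TZVP to ωB97M-V/def2-TZVP, -3.6 kcal/mol is the shift of the hydrogen member's reaction energy and -4.2 kcal/mol that of the 2-furyl member's; the difference between the two changes by 0.6 kcal/mol, from -1.9 kcal/mol to -2.5 kcal/mol. For 533 pairs from 315 reactions of the class, the median shift of a reaction energy is 4.8 kcal/mol in size, the median change of a difference 0.5 kcal/mol; eight in ten differences change by 0.8 kcal/mol or less; of 421 pairs with a lower member at M06-2X/def2-TZVP, that member is still the lower at ωB97M-V/def2-TZVP in 389, the other one in none, and the call is too close in 32; this pair was itself counted. Given a further pair from this class, take the difference at ωB97M-V/def2-TZVP to be its value at M06-2X/def2-TZVP: within 0.8 kcal/mol of that value eight times out of ten; the ranking is kept in 389 of 421 ranked pairs; the 0.5 kcal/mol of a difference compares with 4.8 kcal/mol for a reaction energy on its own: at least double; the accuracy of either level is not what these counts test. The rule, applied to this pair, misses by 0.6 kcal/mol, within the 0.8 kcal/mol allowed; at M06-2X/def2-TZVP as at ωB97M-V/def2-TZVP, the lower reaction energy belongs to the 2-furyl member.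

How often such an estimate holds was counted on some computed cases of the class; for further cases it may hold less often.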